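The bonds to be made and broken stand in the reaction `COc1ccc([C:7]#[N+:9][C-:5](C)[C:3](C)=[O:2])cc1>>COc1ccc(-[c:7]2[n:9][c:5](C)[c:3](C)[o:2]2)cc1`: one bond forms, C7-O2, and none breaks as drawn. The rest is a change of drawn bond type. C3-O2 drops to a single bond and C5-C3 rises to a double bond, while C7-N9, a triple bond on the left, becomes a bond of the ring on the right. The reactant carries formal charges, plus on N9 and minus on C5; the product carries none and has a five-membered ring. The methoxyphenyl group stays on C7, and one methyl group stays on each of C3 and C5. The step drawn here, read from left to right, is a ring closure of a C-acyl nitrile ylide to an oxazole.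

How high is the saddle point between these two structures? And how many different numbers can be quoted as its barrier, once the kind of energy, the method and the medium are allowed to vary? Unless something else is named, barriers are counted from the reactant at its lowest located minimum and given in electronic energy, in the gas phase, at ωB97M-V/def2-TZVP//B3LYP-D3(BJ)/def2-SVP. The reference value is a 2.1 kcal/mol barrier at ωB97M-V/def2-TZVP//B3LYP-D3(BJ)/def2-SVP in the gas phase, in electronic energy, above the reactant at its lowest located minimum.

Now the kinds of energy, one after the other. Zero-point energy brings a 1.6 kcal/mol barrier at ωB97M-V/def2-TZVP//B3LYP-D3(BJ)/def2-SVP in the gas phase, in electronic energy with zero-point energy, above the reactant at its lowest located minimum. Enthalpy brings a 1.3 kcal/mol barrier at ωB97M-V/def2-TZVP//B3LYP-D3(BJ)/def2-SVP in the gas phase, in enthalpy, above the reactant at its lowest located minimum. The next kind of energy is free energy, for which the calculation yields a 1.7 kcal/mol barrier at ωB97M-V/def2-TZVP//B3LYP-D3(BJ)/def2-SVP in the gas phase, in free energy (harmonic, 1 atm), above the reactant at its lowest located minimum. Another standard state gives a 1.7 kcal/mol barrier at ωB97M-V/def2-TZVP//B3LYP-D3(BJ)/def2-SVP in the gas phase, in free energy (harmonic, 1 M), above the reactant at its lowest located minimum.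

The treatment of low modes after Grimme gives each vibration an entropy between that of a harmonic oscillator and that of a free rotor, nearer the rotor the softer the vibration, while zero-point energy and enthalpy stay harmonic. This treatment leads to a 1.9 kcal/mol barrier at ωB97M-V/def2-TZVP//B3LYP-D3(BJ)/def2-SVP in the gas phase, in free energy (low modes after Grimme, 1 atm), above the reactant at its lowest located minimum. With the other standard state, the value is a 1.9 kcal/mol barrier at ωB97M-V/def2-TZVP//B3LYP-D3(BJ)/def2-SVP in the gas phase, in free energy (low modes after Grimme, 1 M), above the reactant at its lowest located minimum.

What happens when the structures stay fixed and the method changes? On the geometries optimised at B3LYP-D3(BJ)/def2-SVP, the saddle point's and those of the minima on both sides, the barrier in electronic energy above the reactant at its lowest located minimum in the gas phase comes to 1.6 kcal/mol at B3LYP-D3(BJ)/def2-SVP, 2.0 kcal/mol at B3LYP/6-31G(d), 2.2 kcal/mol at B3LYP-D3(BJ)/def2-TZVP, 1.2 kcal/mol at PBE0-D3(BJ)/def2-SVP and 2.1 kcal/mol at ωB97M-V/def2-TZVP. How far does each method stand from the one that produced the geometries? Set against B3LYP-D3(BJ)/def2-SVP, B3LYP/6-31G(d)//B3LYP-D3(BJ)/def2-SVP moves the barrier, counted from the reactant at its lowest located minimum, by 0.4 kcal/mol: the two values count as about the same; both barriers are in electronic energy in the gas phase. Set against B3LYP-D3(BJ)/def2-SVP, B3LYP-D3(BJ)/def2-TZVP//B3LYP-D3(BJ)/def2-SVP moves the barrier, counted from the reactant at its lowest located minimum, by 0.6 kcal/mol: the two values count as about the same; both barriers are in electronic energy in the gas phase. Set against B3LYP-D3(BJ)/def2-SVP, PBE0-D3(BJ)/def2-SVP//B3LYP-D3(BJ)/def2-SVP moves the barrier, counted from the reactant at its lowest located minimum, by 0.4 kcal/mol: the two values count as about the same; both barriers are in electronic energy in the gas phase.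

What does a continuum medium do to the saddle point? For the polar nitrile solvent, the barrier, counted from the reactant at its lowest located minimum, rises by 1.7 kcal/mol on the way from the gas phase into a conductor-like polarizable continuum model of acetonitrile, at B3LYP-D3(BJ)/def2-SVP, in electronic energy, and the barrier, counted from the reactant at its lowest located minimum, rises by 2.0 kcal/mol on the way from the gas phase into the SMD (solvation model based on density) continuum model of acetonitrile, at B3LYP-D3(BJ)/def2-SVP, in electronic energy. For the aromatic hydrocarbon solvent, the barrier, counted from the reactant at its lowest located minimum, moves by 0.9 kcal/mol on the way from the gas phase into a conductor-like polarizable continuum model of toluene, at B3LYP-D3(BJ)/def2-SVP, in electronic energy: the two values count as about the same, and the barrier, counted from the reactant at its lowest located minimum, rises by 1.4 kcal/mol on the way from the gas phase into the SMD (solvation model based on density) continuum model of toluene, at B3LYP-D3(BJ)/def2-SVP, in electronic energy.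

Beyond the saddle point, the path leads to the oxazole. The step has a -44.1 kcal/mol reaction energy at B3LYP-D3(BJ)/def2-SVP in the gas phase, in electronic energy, between the minima at the two ends of the path. It also has a -52.1 kcal/mol reaction energy at ωB97M-V/def2-TZVP//B3LYP-D3(BJ)/def2-SVP in the gas phase, in electronic energy, between the minima at the two ends of the path.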